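Follow the step `[cH:4]1[cH:9][n:2][n:8][cH:1][n:3]1.CC(=O)O[CH:11]=[C:6](C)C>>CC(=O)O[C@H:11]1[C@H:9]2[CH:4]=[N:3][C@H:1]([N:8]=[N:2]2)[C:6]1(C)C` from the reactant end of its path to the product end, and say how its bonds change.

Two bonds have to be made, C9-C11 and C1-C6, and no bond has to be broken outright. The azine `[cH:4]1[cH:9][n:2][n:8][cH:1][n:3]1` is a ring of six atoms, three of them nitrogen. In it, C9 stands between C4 and N2, and C1 between N8 and N3. The alkene `CC(=O)O[CH:11]=[C:6](C)C` carries the oxygen of its ester group on C11 and two methyl groups on C6. C11 and C6 are joined by the double bond of the alkene. Both new bonds run from the two ring carbons C9 and C1 to these two alkene carbons. In the product `CC(=O)O[C@H:11]1[C@H:9]2[CH:4]=[N:3][C@H:1]([N:8]=[N:2]2)[C:6]1(C)C`, C9 and C1 are linked through C11-C6, through N2-N8 and through C4-N3. In the drawing, C11-C6, C9-N2, N8-C1, C4-C9 and C1-N3 each drop to a single bond. N2-N8 and C4-N3 each rise to a double bond.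

The step drawn here, read from left to right, is a Diels-Alder reaction of an azine with an alkene.

As for the numbers, the level is B3LYP-D3(BJ)/def2-SVP in the gas phase and the energies are given in electronic energy, unless something else is named; a barrier is counted from the complex of the two partners. For the bonds, bond orders are Wiberg bond orders in the IAO basis and charges are IAO charges.

The atoms to look at are C9 and C11 on one side, C1 and C6 on the other. 24% into the stretch of the path in which the bonds change, the electronic energy at B3LYP-D3(BJ)/def2-SVP in the gas phase stands at 21.1 kcal/mol above the complex of the two partners; C9-C11 is 2.44 Å long (bond order 0.12), C1-C6 is 2.42 Å long (0.13).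

Where does the transition state lie? 55% of the stretch of the path in which the bonds change lies before the transition state. How is that place judged by the bond orders? Early or late is judged here by the bond orders: on average the two forming bonds have come 45% of their way at the transition state (early under 40%, late over 60%), which makes it central; the place on the way, in per cent of the stretch, is a second measure.

How high is the transition state? The calculation gives a barrier of 29.3 kcal/mol at B3LYP-D3(BJ)/def2-SVP in the gas phase, in electronic energy, above the complex of the two partners for the climb. Beside it stands a barrier of 30.1 kcal/mol at ωB97M-V/def2-TZVP//B3LYP-D3(BJ)/def2-SVP in the gas phase, in electronic energy, above the complex of the two partners.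

Do C9-C11 and C1-C6 change one after the other or together? Along the path C1-C6 and C9-C11 change together. Where does each bond reach the middle of its change? C9-C11 reaches half of its change at 59% of the stretch of the path in which the bonds change, and C1-C6 reaches half of its change at 57% of that stretch. And how do the two compare at the transition state? C1-C6 and C9-C11 are about equally far along at the transition state.

Past the transition state the atoms to look at are again C9, C11, C1 and C6. 76% into the stretch of the path in which the bonds change, the electronic energy at B3LYP-D3(BJ)/def2-SVP in the gas phase stands at 22.0 kcal/mol above the complex of the two partners; C9-C11 is 1.92 Å long (bond order 0.68), C1-C6 is 1.89 Å long (0.69).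

From the point at 76% of that stretch the energy has 22.1 kcal/mol yet to fall to the minimum at the product end of the path. The step as a whole has a -0.1 kcal/mol reaction energy at B3LYP-D3(BJ)/def2-SVP in the gas phase, in electronic energy, between the minima at the two ends of the path. With the geometries unchanged, a better level, ωB97M-V/def2-TZVP, gives this step a reaction energy of -8.0 kcal/mol.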